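`c1ccc(O[C:4](/[CH:7]=[CH:5]\[CH:2]=[CH2:3])=[CH2:8])cc1>>c1ccc(O[C:4]2=[CH:7][CH:5]=[CH:2][CH2:3][CH2:8]2)cc1`

`Clc1cccc([C:4](/[CH:7]=[CH:5]\[CH:2]=[CH2:3])=[CH2:8])c1>>Clc1cccc([C:4]2=[CH:7][CH:5]=[CH:2][CH2:3][CH2:8]2)c1`

The two reactions drawn here belong to one class: read from left to right, each is a 6 pi electrocyclic ring closure.

The single change between the two structures is the group on C4: the phenoxy member carries a phenoxy group there, joined to C4 through its oxygen, and the 3-chlorophenyl member carries a 3-chlorophenyl group, joined to C4 through a ring carbon, with the chlorine at the meta position of that ring. Each reactant is an open chain of six carbons, running C3, C2, C5, C7, C4, C8, with double bonds C3-C2, C5-C7 and C4-C8 and single bonds C2-C5 and C7-C4 between them; C3 and C8 are the two methylene ends. In both reactions C3-C8 forms and joins those ends, and no bond is broken as drawn. Each of C3-C2, C5-C7 and C4-C8 drops to a single bond, and each of C2-C5 and C7-C4 rises to a double bond. The varied group stands on a reacting atom: C4 is not an end of the new bond, but it carries two bonds that change order and stands next to C8, which is. Each product is a six-membered ring of those six carbons, with double bonds C4-C7 and C5-C2 and methylene groups at C3 and C8; the varied group remains on C4.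

Which barrier is the lower is said only for gaps over 1.0 kcal/mol; the zero of both barriers is the reactant at its lowest located minimum; no structure is optimised anew in the solvent model: the geometries are the gas-phase ones; electronic energy and the level B3LYP-D3(BJ)/def2-SVP hold for every barrier here. The phenoxy member's barrier stands at 26.9 kcal/mol and the 3-chlorophenyl member's at 24.1 kcal/mol in the gas phase: the 3-chlorophenyl member has the lower one, by 2.8 kcal/mol. In a conductor-like polarizable continuum model of acetonitrile one finds a barrier of 26.7 kcal/mol for the phenoxy member and of 23.9 kcal/mol for the 3-chlorophenyl member; the 3-chlorophenyl member's is the lower by 2.8 kcal/mol. Between the gas phase and the conductor-like model of acetonitrile the two barriers move by -0.2 kcal/mol (the phenoxy member) and -0.2 kcal/mol (the 3-chlorophenyl member); the gap, the 3-chlorophenyl member's barrier less the phenoxy member's, stays at -2.8 kcal/mol: no move, to the tenth. For the 108 pairs counted in this class, which 88 reactions make up, a gap moves by 0.2 kcal/mol in the median where a barrier moves by 0.2 kcal/mol (sizes alone), and by 0.5 kcal/mol or less in eight pairs of ten; among the 74 pairs with a called gap in the gas phase the order is the same in the conductor-like model of acetonitrile for 67, the other way round for none and too close to call for 7; the count holds this pair too. With a further pair of the class in view, take the gap in the gas phase as the estimate of the gap in the conductor-like model of acetonitrile, usually to within 0.5 kcal/mol; against a gap's 0.2 kcal/mol, a barrier's own median move is 0.2 kcal/mol: no more; these numbers leave aside how near the continuum model comes to the truth. This pair's own move of the gap, 0.0 kcal/mol, lies within the 0.5 kcal/mol of eight in ten; the 3-chlorophenyl member has the lower barrier in the gas phase and in the conductor-like model of acetonitrile alike: the order holds.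

How often such an estimate holds was counted on some computed cases of the class; for further cases it may hold less often.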